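The bonds to be made and broken in `FC(F)(F)[C@@H:1]([F:4])[CH2:8][SiH3:2]>>[F:4][SiH3:2].FC(F)(F)[CH:1]=[CH2:8]` are three: Si2-F4 forms, while Si2-C8 and C1-F4 break. As drawn, from left to right, this step is a four-centre beta-elimination of a 2-substituted ethylsilane. The reactant is `FC(F)(F)[C@@H:1]([F:4])[CH2:8][SiH3:2]`. Its C1 is a stereocentre, drawn with one configuration, and bears F4, one hydrogen, the trifluoromethyl group and C8. C8 is a methylene carbon bonded to C1 and to Si2, and Si2 carries three hydrogens as well. The four reacting atoms F4, C1, C8 and Si2 form a chain in that order, with the fluorine and the silicon on neighbouring carbons. C8-C1 rises to a double bond. The products are `[F:4][SiH3:2]`, in which Si2 now bears F4 and its three hydrogens, and the alkene `[CH2:8]=[CH:1]C(F)(F)F`, in which C1 bears the trifluoromethyl group and one hydrogen and C8 is a methylene end. Barriers from the reactant at its lowest located minimum, in electronic energy, in the gas phase, on geometries optimised at B3LYP-D3(BJ)/def2-SVP. 41.0 kcal/mol at M06-2X/def2-TZVP, 37.6 kcal/mol at ωB97M-V/def2-TZVP: this step's barrier moves by -3.4 kcal/mol between the two. The 114 steps of its class computed alike show -0.7 kcal/mol in the median for that change, eight of ten between -3.0 kcal/mol and +0.3 kcal/mol: this step lies under the lower end of that span. A median move of -0.7 kcal/mol is less than the scatter around it: the allowance counts for more than the median; what carries over to a next step computed alike is the barrier at M06-2X/def2-TZVP plus the class's median, with an allowance of 2.3 kcal/mol, as an estimate of the barrier at ωB97M-V/def2-TZVP: in the class itself that held for eight of ten or more of the steps. Taken as it is, this step's barrier at M06-2X/def2-TZVP misses the one at ωB97M-V/def2-TZVP by 3.4 kcal/mol; once the median is added the distance is 2.7 kcal/mol (the sum: 40.3 kcal/mol): outside the allowance. None of the 114 steps counted is this step.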